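I begin with what is drawn. The reactant is `C[CH:4](O)[N:8]=[C:1]=[O:7]`. C4 carries four things: a methyl group, a hydroxyl group, the hydrogen H4 and the nitrogen N8. N8 is doubly bonded to C1, and C1 is doubly bonded to O7. The product is `C[C:4](O)=[N+:8]=[C-:1][OH:7]`. There the former H4 sits on O7, N8 bears a formal positive charge and C1 a formal negative one.

Which bonds must change? C4-H4 breaks. O7-H4 forms. C4-N8 rises to a double bond. C1-O7 drops to a single bond. I count the atoms involved: C4, N8, C1, O7 and H4. So the transition state is a ring of five atoms.

What would one expect from the drawing alone? The forecaster reasoned that the ring would be bent, with the hydrogen held between carbon and oxygen at an angle that should add to the cost. The forecaster pictured a hydride-like shift onto an oxygen that it thought poorly basic. It reasoned that the charge-separated product should lie above the reactant in energy, so the saddle point should look like the product. The methyl and hydroxyl groups on C4 were expected to help only slightly. The forecaster concluded that the barrier would be very high. It also expected the breaking bond to be stretched and the new bond to oxygen to be close to its final length, so that the forming bond would be the further advanced of the two.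

Now the geometry. I ask how long the two bonds to H4 are, and the calculation gives 1.30 Å for O7-H4 and 1.58 Å for C4-H4 at the transition state. For the new bond, the forecast of 1.22 Å for O7-H4 came out 0.08 Å too short, which counts as a hit. For the old one, the forecast of 1.42 Å for C4-H4 came out 0.16 Å too short.

How far has each bond come? I need a definition for that: by bond order is meant the Wiberg bond order in the IAO basis, by charge the IAO charge, at B3LYP-D3(BJ)/def2-SVP on the data set's geometries. The calculation gives a bond order of 0.45 for O7-H4 at the transition state and a bond order of 0.40 for C4-H4. In shares of the change: O7-H4 stands at 54% of its change in bond order, and C4-H4 stands at 58% of its change in bond order. On which bond is further along: the blind forecast that O7-H4 would be further along than C4-H4 at the transition state does not hold: at the transition state, C4-H4 and O7-H4 are about equally far along. I also note a synchronicity of 0.96 at the transition state. On where the saddle point stands between the two sides: this is a central transition state.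

What of the heavy-atom frame? The calculation gives a bond order of 1.15 for C4-N8 at the transition state, a bond order of 1.76 for N8-C1 and a bond order of 1.59 for C1-O7.

Was the hydrogen hydride-like? The calculation puts a charge of 0.11 e on H4, beside a charge of 0.27 e on C4 and a charge of -0.32 e on O7. H4 is slightly positive, so by this measure the forecaster's picture of a hydride-like shift does not hold.

Now the energies, and a convention for them: energies are given in electronic energy at B3LYP-D3/TZVP in the gas phase, unless something else is named, and a barrier is counted from the reactant as the data set optimised it on its own. The energies are the RGD1 data set's own, at B3LYP-D3/TZVP; the set assigned the saddle point to this reaction with a trained classifier and reports no path followed from it at a DFT level; bond orders and charges are ours, at B3LYP-D3(BJ)/def2-SVP on the data set's geometries. How high is the climb? The calculation gives a barrier of 81.7 kcal/mol in electronic energy at B3LYP-D3/TZVP in the gas phase (above the reactant as the data set optimised it on its own). On that number, the blind forecast of 60.0 kcal/mol for the barrier in electronic energy at B3LYP-D3/TZVP in the gas phase (above the reactant as the data set optimised it on its own) came out 21.7 kcal/mol too low. How do the two sides compare? The calculation gives a reaction energy of 41.0 kcal/mol in electronic energy at B3LYP-D3/TZVP in the gas phase (between the molecules of the two sides, each as the data set optimised it on its own). For the way back the calculation gives a reverse barrier of 40.7 kcal/mol in electronic energy at B3LYP-D3/TZVP in the gas phase (above the product as the data set optimised it on its own).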